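In `O=[N+:9]([O-])[C:10]1([C:6](=[O:8])[O-:2])CC(Br)(Br)C1` the ring carbon C10 bears two groups side by side: a carboxylate, attached through C6, and a nitro group, attached through N9. The ring has four carbon atoms, and the corner across from the nitro-bearing carbon carries two bromine atoms. The reaction as drawn is `O=[N+:9]([O-])[C:10]1([C:6](=[O:8])[O-:2])CC(Br)(Br)C1>>[O:8]=[C:6]=[O:2].[O-][N+:9]([O-])=[C:10]1CC(Br)(Br)C1`. C6-C10 breaks, and the carboxylate leaves as carbon dioxide. C10-N9 rises to a double bond, the double bond from N9 to oxygen drops to a single bond, and O2-C6 rises to a double bond. The drawn formal charges balance: the reactant carries one net negative charge on the carboxylate, and the ring fragment carries that net negative charge in the product, with two negatively charged oxygen atoms on a positively charged N9. Carbon dioxide is neutral as drawn.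

All six members share this step, with the same labels on C6, C10 and N9. They differ at one place, the ring carbon two bonds from C10, which carries two identical groups. Drawn side by side, they fall into three sets. Halogen atoms stand there in the bromo member, in the fluoro member `O=C([O-])C1([N+](=O)[O-])CC(F)(F)C1` and in the chloro member `O=C([O-])C1([N+](=O)[O-])CC(Cl)(Cl)C1`. Alkyl groups stand there in the ethyl member `CCC1(CC)CC(C(=O)[O-])([N+](=O)[O-])C1` and in the methyl member `CC1(C)CC(C(=O)[O-])([N+](=O)[O-])C1`. The methoxy member `COC1(OC)CC(C(=O)[O-])([N+](=O)[O-])C1` places two oxygen atoms on that carbon.

From the structures alone, one would expect negative charge to migrate from the departing carboxylate onto C10 and the nitro group. Whatever stabilised charge there should lower the barrier. The forecaster reasoned that two fluorines would pull charge most effectively toward the reacting centre and should give the lowest barrier. The forecaster judged that the chloro member should come next and the bromo member after it, with bromine the weaker in electronegativity. The forecaster expected that the methoxy member would sit between the halogen members and the alkyl members because its oxygens should withdraw modestly. The forecaster thought that mildly electron-releasing methyl and ethyl groups would destabilise the growing anion and give the highest barriers. The forecaster expected that the ethyl member would sit just below the methyl member because the flattening of C10 would give the larger pair some relief.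

Unless the sentence names something else, read every energy as electronic energy at ωB97M-V/def2-TZVP on geometries from B3LYP-D3(BJ)/ma-def2-SVP (with p functions on hydrogen) in a conductor-like polarizable continuum model of water and every barrier as measured from the minimum at the reactant end of the path; the geometries were optimised in that medium too.

The blind forecast that the barriers would rise in the order the fluoro member, the chloro member, the bromo member, the methoxy member, the ethyl member and the methyl member does not hold: in rising order of the barrier in electronic energy above the minimum at the reactant end of the path at ωB97M-V/def2-TZVP//B3LYP-D3(BJ)/ma-def2-SVP (with p functions on hydrogen) in a conductor-like polarizable continuum model of water: the bromo member, 16.9 kcal/mol, and the chloro member, 17.0 kcal/mol, about the same; the fluoro member, 19.1 kcal/mol, and the methoxy member, 19.5 kcal/mol, and the methyl member, 19.7 kcal/mol, and the ethyl member, 19.8 kcal/mol, about the same. The spread across the series comes to a range of 2.9 kcal/mol between the lowest and the highest value of the barrier in electronic energy above the minimum at the reactant end of the path at ωB97M-V/def2-TZVP//B3LYP-D3(BJ)/ma-def2-SVP (with p functions on hydrogen) in a conductor-like polarizable continuum model of water in the series.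

The transition states come next, and two measures describe them. Bond orders are Wiberg bond orders in the IAO basis, at B3LYP-D3(BJ)/ma-def2-SVP (with p functions on hydrogen). What length does the breaking bond reach in each member? Among the halogen members, the optimised structures have C6-C10 measuring 2.30 Å at the transition state of the bromo member, C6-C10 measuring 2.31 Å at the transition state of the chloro member and C6-C10 measuring 2.31 Å at the transition state of the fluoro member. The remaining three have C6-C10 measuring 2.32 Å at the transition state of the methoxy member, C6-C10 measuring 2.33 Å at the transition state of the ethyl member and C6-C10 measuring 2.33 Å at the transition state of the methyl member.

And how far has that bond come in bond order? C6-C10 has made 76% of its change in bond order at the transition state of the bromo member, and C6-C10 has made 76% of its change in bond order at the transition state of the chloro member. C6-C10 has made 77% of its change in bond order at the transition state of the fluoro member, and C6-C10 has made 78% of its change in bond order at the transition state of the methoxy member. C6-C10 has made 78% of its change in bond order at the transition state of the ethyl member, and C6-C10 has made 79% of its change in bond order at the transition state of the methyl member. The transition state is late in all six members.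

One further quantity remains to be set beside the barriers, the energy of the whole step. In rising order of the reaction energy in electronic energy between the minima at the two ends of the path at ωB97M-V/def2-TZVP//B3LYP-D3(BJ)/ma-def2-SVP (with p functions on hydrogen) in a conductor-like polarizable continuum model of water: the bromo member, 11.4 kcal/mol, and the chloro member, 11.4 kcal/mol, about the same; the methoxy member, 13.3 kcal/mol, and the fluoro member, 13.4 kcal/mol, and the ethyl member, 13.9 kcal/mol, and the methyl member, 13.9 kcal/mol, about the same. Does the reaction energy go along with the barrier here?

Among the six members, in every pair that differs in both, the lower barrier in electronic energy above the minimum at the reactant end of the path at ωB97M-V/def2-TZVP//B3LYP-D3(BJ)/ma-def2-SVP (with p functions on hydrogen) in a conductor-like polarizable continuum model of water goes with the lower reaction energy between the minima at the two ends of the path.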